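Starting from `[NH:3]=[CH2:7].NN(N)[C:8](=O)[NH2:1]>>NN(N)[C:8](=O)[CH2:7][NH:3][NH2:1]`, the bonds to make are C7-C8 and N3-N1, the bond to break is C8-N1, and C7-N3 drops to a single bond. A class here gathers steps in which the same bonds change; in this step a carbon-carbon bond forms, a nitrogen-nitrogen bond forms, a carbon-nitrogen bond breaks and a carbon-nitrogen double bond becomes a single bond; its fellow members are steps that start from two molecules, from a public data set, recomputed here. For the class it counts which bonds change and which of them share an atom, nothing else in the molecules; no member has more than 10 non-hydrogen atoms. The imine `[CH2:7]=[NH:3]` has nothing on it beyond hydrogen: C7 is a methylene end with two hydrogens, and N3 bears one hydrogen and its double bond to C7. The partner `[NH2:1][C:8](=O)N(N)N` is built on the carbonyl carbon C8, which bears the oxygen, the amino group N1 and a further nitrogen that itself bears two amino groups. N1 has two hydrogens and is joined to C8 alone. As a synthetic chemist I read the drawing this way: the carbon and nitrogen of the imine end up inserted between C8 and N1. At the saddle point C7, C8, N1 and N3 make up a ring of four reacting atoms. In the product `[NH2:1][NH:3][CH2:7][C:8](=O)N(N)N`, C8 bears C7 in place of N1, C7 is a methylene joined to C8 and N3, N3 bears one hydrogen, C7 and N1, and N1 is an end amino group on N3. Both barriers are electronic energies in the gas phase, counted from the separated molecules, on geometries from B3LYP-D3(BJ)/def2-SVP. The barrier of this step: 84.7 kcal/mol at B3LYP/def2-SVP; 79.7 kcal/mol at B3LYP-D3(BJ)/def2-SVP; the move, -5.0 kcal/mol. Over 44 steps of the class, computed alike, that change has a median of -6.6 kcal/mol; its middle eight tenths run from -7.7 kcal/mol to -5.5 kcal/mol: this step lies over the upper end of that span. For a next step of this class computed alike: add the class's median to the barrier at B3LYP/def2-SVP and allow for 1.1 kcal/mol: in eight of ten or more of these steps the sum lay that near the barrier at B3LYP-D3(BJ)/def2-SVP. Taken as it is, this step's barrier at B3LYP/def2-SVP misses the one at B3LYP-D3(BJ)/def2-SVP by 5.0 kcal/mol; with the median added the sum reads 78.1 kcal/mol and misses by 1.6 kcal/mol: outside the allowance. This step belongs to the 44 steps counted.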